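A: Start with what is drawn. The reactant is `[H]/N=C\ONO`, with labels `[H]/N=[CH:7]\[O:4][NH:2]O`. C7 is an imine carbon: it bears one hydrogen, a double bond to an imine nitrogen, and a single bond to O4. O4 is bonded to N2, and N2 carries a hydrogen and a hydroxyl group.

B: And the product?

A: It is `[H]/N=[CH:7]\[N@@H+:2](O)[O-:4]`. C7 now sits on N2, which has four substituents and a formal positive charge. O4 stays on N2 and has a formal negative charge. N2-C7 forms and C7-O4 breaks. The reacting atoms make a ring of three atoms at the transition state.

B: What would one expect from the structures alone?

A: The forecaster reasoned that a charge-separated product should lie well above a neutral reactant in the gas phase. It reasoned that the transition state should therefore come late. The forecaster pictured the lone pair on N2 reaching for C7, so that the new bond would change before the old one stretches much. No intermediate was expected, only a bridged arrangement passed in one continuous stage. The forecaster argued that poor overlap in the bridge and the cost of separating charge should make the barrier high.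

B: Then let us walk the path. Which conventions apply?

A: For the energies, the level is B3LYP-D3(BJ)/def2-SVP in the gas phase and the energies are given in electronic energy, unless something else is named; a barrier is counted from the minimum at the reactant end of the path. For the bonding, charges are IAO charges and bond orders are Wiberg bond orders in the IAO basis.

B: Where do C7, N2 and O4 stand at the reactant end of the stretch?

A: In the calculation, at 1% of the stretch of the path in which the bonds change the electronic energy at B3LYP-D3(BJ)/def2-SVP in the gas phase is 10.6 kcal/mol above the minimum at the reactant end of the path, with N2-C7 at 2.14 Å (bond order 0.03), C7-O4 at 1.39 Å (0.95).

B: Next I want the top of the profile. Where is it?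

A: On the location, the transition state lies at 75% of the stretch of the path in which the bonds change.

B: And the three-atom ring there, how does it look?

A: Looking at both bonds to C7, at 75% of the stretch of the path in which the bonds change the electronic energy at B3LYP-D3(BJ)/def2-SVP in the gas phase is 49.0 kcal/mol above the minimum at the reactant end of the path, with N2-C7 at 1.55 Å (bond order 0.69), C7-O4 at 1.71 Å (0.47).

B: What of the position of that saddle?

A: The blind forecast that the transition state would be late holds: judged by how far the bond changes have come, the transition state is late.

B: Which of the two bonds is further on at that point?

A: The computed bond orders say that at the transition state, N2-C7 is further along than C7-O4.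

B: Is that also true of the path as a whole?

A: Each bond has its own midpoint. N2-C7 is half changed at 54% of the stretch of the path in which the bonds change, and C7-O4 is half changed at 70% of that stretch.

B: So, the sequence.

A: As to the sequence, the blind forecast that N2-C7 would change before C7-O4 along the path holds: along the path N2-C7 changes before C7-O4.

B: Does anything interrupt the motion between the two ends?

A: Concerning the shape of the path, the forecast that the path would run in one stage holds: the path has a single stage.

B: That leaves the height. What is it?

A: The migration has a 49.0 kcal/mol barrier in electronic energy above the minimum at the reactant end of the path at B3LYP-D3(BJ)/def2-SVP in the gas phase.

B: And with the second functional on the same geometry?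

A: The single-point energy yields a 48.1 kcal/mol barrier in electronic energy above the minimum at the reactant end of the path at ωB97M-V/def2-TZVP//B3LYP-D3(BJ)/def2-SVP in the gas phase.

B: How did the estimate of the height come out?

A: For the height, the blind forecast of 45.0 kcal/mol for the barrier in electronic energy above the minimum at the reactant end of the path at B3LYP-D3(BJ)/def2-SVP in the gas phase lies 4.0 kcal/mol under the calculated value.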